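Look at the drawing with me: `COC(=O)C[C:6]#[C:2][CH2:3][O:9][S@:8](C)=O>>COC(=O)C[C:6](=[C:2]=[CH2:3])[S@@:8](C)(=O)=[O:9]`. What sits next to the reacting atoms on the left? C6 carries a methylene group that leads on to a methyl ester, and C3 is itself a methylene group, bound to C2 and to O9. S8 carries a methyl group and a doubly bound oxygen beside O9. As drawn, from left to right, this step is a [2,3] rearrangement of a propargyl sulfinate to an allenyl sulfone. What is each molecule, then? On the left you have an open chain with an alkyne between C6 and C2, and the sulfinate link runs from C3 through O9 to S8. On the right you have an open chain again, now with an allene running through C6, C2 and C3. Its end C3 is a methylene group, and its end C6 bears the methylene group of the ester side and the sulfone sulfur S8. Which bond is new? C6-S8 forms, joining an alkyne carbon to sulfur. Which bond is gone? C3-O9 breaks, and C3 has no oxygen on the right. What about the bonds in between? C2-C3 rises to a double bond, O9-S8 rises to a double bond, and C6-C2 drops from a triple bond to a double bond. You see S8 on the right with two doubly bound oxygens, a methyl group and C6.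

Both levels are run on one set of geometries, from B3LYP-D3(BJ)/def2-SVP; electronic energies in the gas phase are used throughout; by reaction energy is meant the difference between the reactant and the product, each at its lowest located minimum. From B3LYP/def2-SVP to B3LYP-D3(BJ)/def2-SVP this step's reaction energy goes from 2.1 kcal/mol to -1.4 kcal/mol; that is a shift of -3.5 kcal/mol; so the reaction energy changes sign with the level. Over 78 counted steps of this class, the median shift is -2.6 kcal/mol, with eight of ten between -4.3 kcal/mol and -0.1 kcal/mol; among those counted, this step lies inside that span. As to a further step of the class, the estimate of the reaction energy at B3LYP-D3(BJ)/def2-SVP is the value at B3LYP/def2-SVP less 2.6 kcal/mol, usually to within 2.5 kcal/mol (how far the span above reaches from its median); it is the shift's spread that the margin measures: how near either level comes to the true value is another matter. Worked on this step, 2.1 kcal/mol less 2.6 kcal/mol makes -0.5 kcal/mol, against -1.4 kcal/mol at B3LYP-D3(BJ)/def2-SVP; 0.9 kcal/mol apart, inside the margin.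

How often such an estimate holds was counted on some computed cases of the class; for further cases it may hold less often.

A basis as small as def2-SVP describes oxidised sulfur poorly. With the geometries unchanged, a better level, ωB97M-V/def2-TZVP, gives this step a reaction energy of -14.0 kcal/mol.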